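`C[N:5]=[N+:3]=[N-:4].N#CC[C:6]1=[CH:9]CCCC1`

Start with the ring of five atoms in which the bonds change: N5, N3, N4, C6 and C9. The reaction as drawn runs `C[N:5]=[N+:3]=[N-:4].N#CC[C:6]1=[CH:9]CCCC1>>C[N:5]1[N:3]=[N:4][C@@:6]2(CC#N)CCCC[C@@H:9]12`. As drawn, from left to right, this step is a 1,3-dipolar cycloaddition of an azide to an alkene.

Read the drawing with me, and begin on the left. You see a chain of three nitrogen atoms, N5, N3 and N4, with N3 in the middle. The methyl group sits on N5. N3 carries the formal plus charge and N4 the formal minus charge. The other partner is a six-membered carbon ring with one double bond. That double bond joins C6 and C9. C6 carries the cyanomethyl group, and C9 carries one hydrogen.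

Now look at the right side. You find a five-membered ring of three nitrogen atoms and two carbon atoms. It shares one edge with the six-membered carbon ring. Compare the two sides, and you can name the changes yourself. N5-C9 forms. N4-C6 forms. C9-C6 drops to a single bond. N5-N3 drops to a single bond.

Three things stay open for you: where the transition state lies, how high it stands, and how far the forming bonds have come there.

You need two conventions for the numbers. Here the level is B3LYP-D3(BJ)/def2-SVP in the gas phase, energies are told in electronic energy and a barrier is measured from the complex of the two partners, save where something else is named. By bond order is meant the Wiberg bond order in the IAO basis.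

Now go along the path from the reactant end. Look to the atoms N5, C9, N4 and C6: once 27% of the stretch of the path in which the bonds change lies behind, the electronic energy at B3LYP-D3(BJ)/def2-SVP in the gas phase has come to 19.8 kcal/mol above the complex of the two partners; N5-C9 measures 2.27 Å (bond order 0.19), N4-C6 measures 2.29 Å (0.19).

Where does the transition state lie? The transition state lies at 42% of the stretch of the path in which the bonds change.

How high does it stand? The climb comes out as a 22.1 kcal/mol barrier at B3LYP-D3(BJ)/def2-SVP in the gas phase, in electronic energy, above the complex of the two partners. Beside it stands a 26.2 kcal/mol barrier at ωB97M-V/def2-TZVP//B3LYP-D3(BJ)/def2-SVP in the gas phase, in electronic energy, above the complex of the two partners.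

How far have the two forming bonds come there? At the transition state the two forming bonds stand, on average, at 37% of their change in bond order; under 40% counts as early and over 60% as late, so it is early; the per cent of the stretch measures something else, the place on the way.

The path runs in one stage.

Keep going along the path, and look again at the atoms N5, C9, N4 and C6: once 97% of the stretch of the path in which the bonds change lies behind, the electronic energy at B3LYP-D3(BJ)/def2-SVP in the gas phase has come to 7.8 kcal/mol below the complex of the two partners; N5-C9 measures 1.62 Å (bond order 0.88), N4-C6 measures 1.58 Å (0.91).

From the point at 97% of that stretch the energy has 10.5 kcal/mol yet to fall to the minimum at the product end of the path. The calculation gives a -18.3 kcal/mol reaction energy at B3LYP-D3(BJ)/def2-SVP in the gas phase, in electronic energy, between the minima at the two ends of the path.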